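Let us begin with what sits on the reacting atoms in `c1n[cH:3][n:8][n:7][cH:2]1.COC(C)(C)[C:9]#[CH:4]>>COC(C)(C)[c:9]1[cH:2]cn[cH:3][cH:4]1.[N:7]#[N:8]`. Partner A is `c1[cH:2][n:7][n:8][cH:3]n1`, which bears C2, C3, N7 and N8, and partner B is `[CH:4]#[C:9]C(C)(C)OC`, which bears C4 and C9. On partner B, C9 carries a carbon that bears two methyl groups and a methoxy group, and C4 carries a hydrogen. Partner A is a six-membered ring with three nitrogen atoms, and C2 and C3 each carry a hydrogen. C2 has N7 on one side and the ring's unlabelled carbon on the other; C3 sits between N8 and the ring's unlabelled nitrogen.

Reading across the arrow, two bonds form, C2-C9 and C3-C4, and two break, C2-N7 and N8-C3. N7 and N8 leave as `N#N`, and the remaining atoms make up the new ring of `COC(C)(C)[c:9]1[cH:2]cn[cH:3][cH:4]1`, with the methoxy-bearing carbon on C9. As drawn, from left to right, this step is a Diels-Alder reaction of a triazine or pyridazine with an alkyne in which dinitrogen leaves in the same kinetic step. From the saddle point the path followed at this level leads down to the aromatic ring and dinitrogen; at the bicyclic adduct's geometry, far below the saddle point, it crosses a nearly flat shelf, falling only a little, without stopping at a minimum: on this path cycloaddition and loss of dinitrogen are one step.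

That leaves us with open questions. Does the bond at the substituted end, C2-C9, keep pace with C3-C4? Do C2-N7 and N8-C3 go as a pair, or does one go ahead of the other? Which partner passes electrons to which?

We take the geometry of the saddle point to begin with. The optimised structure has C2-C9 at 2.22 Å and C3-C4 at 2.14 Å and C2-N7 at 1.38 Å and N8-C3 at 1.38 Å at the transition state. The two breaking bonds start from C2-N7 measuring 1.33 Å at the reactant end of the path and N8-C3 measuring 1.33 Å. The two forming bonds arrive at C2-C9 measuring 1.40 Å at the product end of the path and C3-C4 measuring 1.40 Å.

Now we want a common scale for all four bonds. The bond orders are of Wiberg's kind, in the IAO basis and the charges are IAO charges, at B3LYP-D3(BJ)/def2-SVP. Of the forming pair, C2-C9 stands at 22% of its change in bond order at the transition state, and C3-C4 stands at 25% of its change in bond order. Along the path C3-C4 and C2-C9 change together. For the breaking pair, C2-N7 stands at 15% of its change in bond order at the transition state, and N8-C3 stands at 17% of its change in bond order. Along the path N8-C3 and C2-N7 change together. Let us set one pair against the other: along the path C2-N7 lags behind C2-C9, and along the path N8-C3 lags behind C3-C4.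

Where between reactants and products does the saddle point lie? On average the four forming and breaking bonds stand at 20% of their change in bond order at the transition state, and this is an early transition state. Over the whole path, the path runs in two stages through a single transition state, with no minimum between them.

And the electrons? Partner B has given up 0.06 e of charge at the transition state, and partner A has taken up 0.06 e of charge at the transition state.

How high is the climb, and where does the step end? The setting, unless another is named: electronic energy, ωB97M-V/def2-TZVP//B3LYP-D3(BJ)/def2-SVP, the gas phase, with a barrier measured from the separated molecules. For the climb to the saddle point, the calculation gives a 20.5 kcal/mol barrier at ωB97M-V/def2-TZVP//B3LYP-D3(BJ)/def2-SVP in the gas phase, in electronic energy, above the separated molecules. The step ends with a -102.4 kcal/mol reaction energy at ωB97M-V/def2-TZVP//B3LYP-D3(BJ)/def2-SVP in the gas phase, in electronic energy, between the separate, relaxed molecules of the two sides.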